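The bonds to track, labelled on `C[N:6]=[C:4]=Nc1c(F)c(F)c(F)c(F)c1F.[O:3]=[CH:9][OH:8]>>C[NH:6]/[C:4](=N/c1c(F)c(F)c(F)c(F)c1F)[O:3][CH:9]=[O:8]`: N6-H8 and C4-O3 form, O8-H8 breaks. As drawn, from left to right, this step is an addition of a carboxylic acid to a carbodiimide over a ring of six, giving the O-acylisourea. The left side holds two molecules. One is a carbodiimide: C4 sits in the middle, double-bonded to N6 on one side and to a second, unlabelled nitrogen on the other, and it carries no hydrogen. N6 bears a methyl group, and the unlabelled nitrogen bears a pentafluorophenyl ring, with fluorine on all five free ring carbons. The other molecule is formic acid: C9 bears one hydrogen, a double bond to O3 and a single bond to O8, and O8 carries H8. The ring runs through C4, N6, H8, O8, C9 and O3. The right side is a single molecule. H8 passes from O8 to N6, and N6 then holds three partners: the methyl group, the former H8 and C4. N6-C4 drops to a single bond. The double bond at C4 in the product runs to the nitrogen with the pentafluorophenyl ring. O3, doubly bonded to C9 on the left, now links C4 and C9. O3-C9 drops to a single bond. C9-O8 rises to a double bond, and O8 carries no hydrogen on this side. C9 stands as a formyl carbon, with one hydrogen on it, attached through O3 to C4. Both levels are run on one set of geometries, from B3LYP-D3(BJ)/def2-SVP; all energies are electronic energies in the gas phase; each reaction energy is taken between the separate, relaxed molecules of the two sides. For this step the calculation gives a reaction energy of -22.3 kcal/mol at B3LYP-D3(BJ)/def2-SVP and of -21.4 kcal/mol at ωB97M-V/def2-TZVP; that is a shift of +0.9 kcal/mol. In this class, with 71 steps counted, the median shift is +2.2 kcal/mol and eight of ten fall between +1.9 kcal/mol and +3.1 kcal/mol; this step, one of those counted, lies under that span. As to a further step of the class, the class's rule gives that step's reaction energy at ωB97M-V/def2-TZVP as the one at B3LYP-D3(BJ)/def2-SVP plus 2.2 kcal/mol; 0.9 kcal/mol is the margin, that span's farthest reach from its median; it is the shift's spread that the margin measures: how near either level comes to the true value is another matter. Applied to this step, the rule turns -22.3 kcal/mol into -20.1 kcal/mol (plus 2.2 kcal/mol); at ωB97M-V/def2-TZVP the calculation gives -21.4 kcal/mol; the difference, 1.3 kcal/mol, is outside the margin; if the 2.2 kcal/mol is left out, the gap comes to 0.9 kcal/mol, which is less: this step fares better without the rule.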